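Groups at the reacting atoms, straight off the drawing: `CC/[N:4]=[N+:7](\C)[N-:1]C(C)=O.C[CH:6]=[CH2:3]>>CC[N:4]1[N:7](C)[N:1](C(C)=O)[CH2:3][C@@H:6]1C`.

As drawn, from left to right, this step is a 1,3-dipolar cycloaddition of an azimine to an alkene.

The azimine `CC/[N:4]=[N+:7](\C)[N-:1]C(C)=O` is an open chain of three nitrogens. N4, at one terminus, carries an ethyl group and is drawn double-bonded to N7. N7, the middle nitrogen, carries a methyl group and the formal positive charge. N1, at the other terminus, carries the formal negative charge and an acetyl group, attached through its carbonyl carbon. The alkene `[CH2:3]=[CH:6]C` is propene: C6 carries a methyl group and one hydrogen, and C3 is the methylene end with two hydrogens. Neither partner contains a ring as drawn.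

The labels fix the pairing: the ethyl-bearing N4 bonds to the methyl-bearing C6, and the acetyl-bearing N1 bonds to the methylene carbon C3. Two bonds form, N4-C6 and N1-C3, and N7 takes part in neither. N4-N7 drops to a single bond, and C6-C3 drops to a single bond. The product `CC[N:4]1[C@@H:6](C)[CH2:3][N:1](C(C)=O)[N:7]1C` is a neutral five-membered ring of three nitrogens and two carbons. In it, N4 now bears the ethyl group and C6, N1 now bears the acetyl group and C3, and C6 is a stereocentre.

Measured from the separated molecules, the two barriers share one level, B3LYP-D3(BJ)/def2-SVP, which also gave geometries and harmonic frequencies; each gas counts as ideal, 1 atm, 298.15 K; in this class two molecules meet at the saddle point. To the electronic barrier are added the changes in zero-point energy and thermal enthalpy and the entropy term, which is minus the temperature times the change in entropy. This step's barrier is 7.8 kcal/mol in electronic energy and 23.5 kcal/mol in free energy: a correction of +15.7 kcal/mol. By itself the entropy term is +14.6 kcal/mol: two molecules that moved freely are one unit at the saddle point, and that motion is now vibration. +15.4 kcal/mol is the median correction over 198 of the class's steps, and +14.1 kcal/mol to +16.4 kcal/mol holds four in five of them; the step told here lies inside that range. To estimate a further step of this class, add 15.4 kcal/mol to its electronic barrier and expect to be within 1.3 kcal/mol, as for at least four in five counted steps. Here: 7.8 kcal/mol plus 15.4 kcal/mol makes 23.2 kcal/mol, against 23.5 kcal/mol computed: 0.3 kcal/mol apart, inside the margin. The transition state computed for this step is the endo one. On the same geometries the more reliable ωB97M-V/def2-TZVP gives this step an electronic barrier of 15.4 kcal/mol.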